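Nothing here gets taken on trust, so the drawing comes first. The step in question: `C[C:9](=[CH2:6])/[C:4](Cl)=[CH:2]\[CH3:3]>>C/[C:9]([CH3:6])=[C:4](\Cl)[CH:2]=[CH2:3]`. Read the left side atom by atom. C4 carries the chlorine and has two carbon neighbours, C2 and C9. C9 carries a methyl group and the methylene end C6, to which it is double-bonded. C2 is double-bonded to C4, and it carries one hydrogen of its own and the methyl carbon C3. H3 is one of the hydrogens on C3. Now the right side. C6 has become a methyl carbon holding the former H3, and C3 has become a methylene end. The chlorine on C4 and the methyl group on C9 are bystanders in the drawing: neither stands in a bond that forms or breaks. Set the two sides against each other and the demands are plain: H3-C3 breaks and H3-C6 forms. C3-C2 rises to a double bond, C2-C4 drops to a single bond, C4-C9 rises to a double bond and C9-C6 drops to a single bond. The step drawn here, read from left to right, is a [1,5]-sigmatropic hydrogen shift.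

The drawing alone is silent on energies and on distances along the way, so the calculation has to be asked, and its terms need stating. What follows is electronic energy at B3LYP-D3(BJ)/def2-SVP in the gas phase, with each barrier counted from the minimum at the reactant end of the path, wherever nothing else is named. Bond orders are Wiberg bond orders in the IAO basis and charges are IAO charges.

Start with H3. On the climb, how far does it stand from C6, and how far from C3? Once 26% of the stretch of the path in which the bonds change lies behind, the electronic energy at B3LYP-D3(BJ)/def2-SVP in the gas phase has come to 23.7 kcal/mol above the minimum at the reactant end of the path; H3-C6 measures 1.77 Å (bond order 0.13), H3-C3 measures 1.15 Å (0.81). Where does the transition state lie? The transition state is reached at 49% of the stretch of the path in which the bonds change. And how high is that saddle point, at each of the two levels of the calculation? The climb comes out as a barrier of 34.1 kcal/mol at B3LYP-D3(BJ)/def2-SVP in the gas phase, in electronic energy, above the minimum at the reactant end of the path. Beside it stands a barrier of 38.5 kcal/mol at ωB97M-V/def2-TZVP//B3LYP-D3(BJ)/def2-SVP in the gas phase, in electronic energy, above the minimum at the reactant end of the path.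

Back to H3, then. What lengths do H3-C6 and H3-C3 have at that saddle point? Once 49% of the stretch of the path in which the bonds change lies behind, the electronic energy at B3LYP-D3(BJ)/def2-SVP in the gas phase has come to 34.1 kcal/mol above the minimum at the reactant end of the path; H3-C6 measures 1.43 Å (bond order 0.47), H3-C3 measures 1.43 Å (0.46). And how far have the two bonds changed in bond order at that point? At the transition state the two forming and breaking bonds stand, on average, at 50% of their change in bond order; under 40% counts as early and over 60% as late, so it is central; the per cent of the stretch measures something else, the place on the way. Along the path the bonds change in one stage.

Then C6 again, on the far side of the saddle point. How close is H3 to C6 there, and what is left of H3-C3? Once 94% of the stretch of the path in which the bonds change lies behind, the electronic energy at B3LYP-D3(BJ)/def2-SVP in the gas phase has come to 15.6 kcal/mol above the minimum at the reactant end of the path; H3-C6 measures 1.11 Å (bond order 0.89), H3-C3 measures 2.01 Å (0.05). The point at 94% of that stretch is not the path's end: its energy stands 15.2 kcal/mol above the minimum at the product end of the path. The calculation finds a 0.4 kcal/mol reaction energy at B3LYP-D3(BJ)/def2-SVP in the gas phase, in electronic energy, between the minima at the two ends of the path.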